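Look at the drawing before anything else, and take the methylsulfonyl member: `c1ccc([N-:2][N+:9]#[CH:4])cc1.CS(=O)(=O)/[CH:6]=[CH:1]/C>>CS(=O)(=O)[C@H:6]1[CH:4]=[N:9][N:2](c2ccccc2)[C@@H:1]1C`. What sits on the reacting atoms? C1 carries a methyl group, N2 the phenyl ring, C4 a hydrogen and C6 the methylsulfonyl group. Two bonds form, C4-C6 and N2-C1, while C6-C1 drops to a single bond and C4-N9 drops from a triple to a double bond. Now you make one change. In the methyl member the alkene is `C/[CH:6]=[CH:1]/C`, and C6 carries a methyl group in place of the methylsulfonyl group. You have changed the group on an atom that takes up a new bond.

What would you predict from the drawing alone? The forecaster reasoned that the dipole is nucleophilic. It reasoned that such a dipole should react faster with an electron-poor alkene. The forecaster argued that the alkene of the methyl member should have a high empty orbital. It expected the methylsulfonyl group to lower the empty orbital and to stabilise negative charge building on C6. The forecaster concluded that the methylsulfonyl member would have the lower barrier. It guessed a size for the gap between the two barriers.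

The setting, unless another is named: electronic energy, ωB97M-V/def2-TZVP//B3LYP-D3(BJ)/def2-SVP, the gas phase, with a barrier measured from the separated molecules. Take the direction: the blind forecast that the methylsulfonyl member would have the lower barrier holds: the barrier in electronic energy above the separated molecules at ωB97M-V/def2-TZVP//B3LYP-D3(BJ)/def2-SVP in the gas phase for the methylsulfonyl member, 1.2 kcal/mol, is lower than that for the methyl member, 8.3 kcal/mol. Then the gap itself. The blind forecast of 4.0 kcal/mol for the gap by which the methylsulfonyl member would lie below the other, both barriers taken in electronic energy above the separated molecules at ωB97M-V/def2-TZVP//B3LYP-D3(BJ)/def2-SVP in the gas phase, came out 3.1 kcal/mol too small. With the methylsulfonyl group on C6, the barrier in electronic energy above the separated molecules at ωB97M-V/def2-TZVP//B3LYP-D3(BJ)/def2-SVP in the gas phase of the methylsulfonyl member lies 7.1 kcal/mol below that of the methyl member.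

What do the two transition states look like? In both members the reacting atoms form a ring of five atoms. Bond orders are Wiberg bond orders in the IAO basis and charges are IAO charges, at B3LYP-D3(BJ)/def2-SVP. Begin at the atom you changed, C6. The charge on C6 at the transition state of the methyl member, -0.14 e, is more positive than that at the transition state of the methylsulfonyl member, -0.41 e. Now look across the bond C4-C6 to its other carbon: the methyl member shows C4 with a charge of -0.12 e at the transition state of the methyl member, and the methylsulfonyl member shows C4 with a charge of -0.10 e at the transition state of the methylsulfonyl member.

How far has each new bond come? In the calculation, C4-C6 and N2-C1 are about equally far along at the transition state of the methylsulfonyl member. How evenly do the bonds change in the two members? The synchronicity at the transition state of the methylsulfonyl member, 0.98, is larger than that at the transition state of the methyl member, 0.81. Beyond these, the two members are about the same in the mean share of their change in bond order that the two forming bonds have made, the charge on N2 and the charge on C1, all at the transition state. And where on the path does the saddle point stand? The transition state is early in both members.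

Where does the step end? The reaction energy in electronic energy between the separate, relaxed molecules of the two sides at ωB97M-V/def2-TZVP//B3LYP-D3(BJ)/def2-SVP in the gas phase for the methyl member, -68.4 kcal/mol, is higher than that for the methylsulfonyl member, -70.3 kcal/mol. Finally, how far does the effect hang on the method? The barrier in electronic energy above the separated molecules at B3LYP-D3(BJ)/def2-SVP in the gas phase for the methyl member, 4.5 kcal/mol, is higher than that for the methylsulfonyl member, -4.5 kcal/mol.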